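Notes to self on the allyl shift in the fluorinated aryl allyl ether, forecast against calculation.

What the forecaster could see: the two drawn structures, the list of bonds that change, the boat shape, the level and the medium. What it could not see: any number from the calculation. The reactant is `F[c:12]1[c:9]([O:2][CH2:6][CH:8]=[CH2:13])[cH:3][cH:5][cH:7][cH:4]1` and the product is `F[C@:12]1([CH2:13][CH:8]=[CH2:6])[C:9](=[O:2])[CH:3]=[CH:5][CH:7]=[CH:4]1`. Read off the drawings: the allyl group hangs on the ether oxygen O2 through C6, and the ring carbon next to C9, namely C12, carries the fluorine. In the product the allyl group sits on C12 through its former terminal carbon C13. So C12-C13 forms and O2-C6 breaks. C9-O2 rises to a double bond, and so does C6-C8. C8-C13 drops to a single bond. The ring ends as a cyclohexadienone with a quaternary C12 that bears fluorine and allyl.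

Now the forecaster's reasoning, kept short. The forecaster reasoned that the six atoms O2, C9, C12, C6, C8 and C13 would trade their bonds in one cyclic event. It reasoned that the boat would put the two three-atom halves eclipsed over one another, and that this should cost energy against the staggered alternative. The forecaster thought that the boat would also open the array up somewhat. For the barrier, the forecaster argued from two features of the substrate. It reasoned that the dienone could not lose a proton from C12 to restore the benzene ring, and mistakenly inferred that the ring would therefore pay its whole dearomatization cost at the transition state; in fact any such proton loss comes only after the shift and has no bearing on its barrier. It also reasoned that the fluorine would pull electron density from C12, and that this should weaken the incipient bonding to C13. The forecaster concluded that the barrier should lie above that of a plain aryl allyl ether. For the geometry, the forecaster pictured bond making and bond breaking as comparably advanced. It expected the breaking carbon-oxygen bond to be stretched while the forming carbon-carbon bond would still be long. The forecaster inferred a central transition state, since it expected the two events to be about level.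

On to the calculation, geometry to start with. The optimised saddle point has C12-C13 measuring 2.25 Å at the transition state, against C12-C13 measuring 1.55 Å at the product end of the path. The blind forecast of 2.28 Å for C12-C13 at the transition state is 0.03 Å longer than the calculated value and counts as a hit. The other reacting bond starts with O2-C6 measuring 1.44 Å at the reactant end of the path, and the boat saddle point shows O2-C6 measuring 2.31 Å at the transition state. For this carbon-oxygen distance, the forecast of 1.92 Å for O2-C6 is 0.39 Å shorter than the calculated value.

Next question: how far has each bond come in terms of bonding? One convention for my later self: by bond order is meant the Wiberg bond order in the IAO basis, by charge the IAO charge, at B3LYP-D3(BJ)/def2-SVP. The computed saddle point carries a bond order of 0.34 for C12-C13 at the transition state and a bond order of 0.20 for O2-C6. Expressed as progress, C12-C13 has covered 35% of the way to its product bond order, while O2-C6 has covered 79% of the way to its product bond order. So bond breaking runs ahead of bond making, against the forecaster's guess that the two would be about level. Also worth noting down: on average the two forming and breaking bonds stand at 57% of their change in bond order. As to where the saddle point sits on the path, the blind forecast that the transition state would be central holds: the transition state is central.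

The bonds that only change order are worth a line too. On the allyl side I find a bond order of 1.58 for C6-C8 at the transition state and a bond order of 1.39 for C8-C13. On the aryl side there is a bond order of 1.52 for C9-O2 together with a bond order of 1.11 for C12-C9.

Finally the energy. Convention, stated once: energies are given in electronic energy with zero-point energy at ωB97M-V/def2-TZVP//B3LYP-D3(BJ)/def2-SVP in the gas phase, unless something else is named, and a barrier is counted from the minimum at the reactant end of the path. The step comes with an 11.4 kcal/mol reaction energy in electronic energy with zero-point energy between the minima at the two ends of the path at ωB97M-V/def2-TZVP//B3LYP-D3(BJ)/def2-SVP in the gas phase. The climb to the boat saddle point is a barrier in electronic energy with zero-point energy above the minimum at the reactant end of the path at ωB97M-V/def2-TZVP//B3LYP-D3(BJ)/def2-SVP in the gas phase that comes to 40.9 kcal/mol. The blind forecast of 38.0 kcal/mol for the barrier in electronic energy with zero-point energy above the minimum at the reactant end of the path at ωB97M-V/def2-TZVP//B3LYP-D3(BJ)/def2-SVP in the gas phase lies 2.9 kcal/mol under the calculated value.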